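`COC(OC)[CH-:5][S@@+:4](C)[CH:9](C)[CH3:2]`

Look at the sulfur first, class. S4 carries a positive charge and three carbon groups: a methyl group, the isopropyl group through C9, and C5, which bears the negative charge. C5 stands next to the acetal carbon with its two methoxy groups. C9 carries two methyl groups, and one of them is C2, the carbon that holds H2. Here is the reaction as drawn: `COC(OC)[CH-:5][S@@+:4](C)[CH:9](C)[CH3:2]>>COC(OC)[CH2:5][S:4]C.C[CH:9]=[CH2:2]`. On the right you see a neutral sulfide and propene.

As drawn, from left to right, this step is an alpha',beta elimination of a free sulfonium ylide over five centres, the ylide carbon taking the beta hydrogen, giving an alkene and a sulfide.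

What has to change? The H2-C5 bond forms, while H2-C2 and C9-S4 break, and C2-C9 rises to a double bond.

How high should the barrier be? The forecaster reasoned that the acetal group would leave C5 strongly basic. The forecaster expected that basicity and the cyclic arrangement to offset the cost of bending C5 toward H2. And the energy of the whole step? The forecaster reasoned that a charge-separated reactant should release energy on collapsing into two neutral molecules.

Let us settle the terms: energies are given in electronic energy at ωB97M-V/def2-TZVP//B3LYP-D3(BJ)/def2-SVP in the gas phase and a barrier is counted from the reactant at its lowest located minimum, unless something else is named. How high is the saddle point, then? The calculation finds a barrier of 22.0 kcal/mol at ωB97M-V/def2-TZVP//B3LYP-D3(BJ)/def2-SVP in the gas phase, in electronic energy, above the reactant at its lowest located minimum. The blind forecast of 21.0 kcal/mol for the barrier in electronic energy above the reactant at its lowest located minimum at ωB97M-V/def2-TZVP//B3LYP-D3(BJ)/def2-SVP in the gas phase was 1.0 kcal/mol too low, which counts as a hit.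

From where do you count, though? Move the zero, and you get a barrier of 18.6 kcal/mol at ωB97M-V/def2-TZVP//B3LYP-D3(BJ)/def2-SVP in the gas phase, in electronic energy, above the minimum at the reactant end of the path.

Now keep the structures and change the method. Keeping the structures of the saddle point and of the minima on both sides as B3LYP-D3(BJ)/def2-SVP gave them, the barrier in electronic energy above the reactant at its lowest located minimum in the gas phase is 14.0 kcal/mol at B3LYP-D3(BJ)/def2-SVP, 20.8 kcal/mol at M06-2X/def2-TZVP, 15.3 kcal/mol at PBE0-D3(BJ)/def2-SVP, 18.4 kcal/mol at ωB97X-D/6-311+G(d,p) and 22.0 kcal/mol at ωB97M-V/def2-TZVP. What does each method do to the number from the geometry's own level? Begin here: set against B3LYP-D3(BJ)/def2-SVP, PBE0-D3(BJ)/def2-SVP//B3LYP-D3(BJ)/def2-SVP raises the barrier, counted from the reactant at its lowest located minimum, by 1.3 kcal/mol; both barriers are in electronic energy in the gas phase. Next, set against B3LYP-D3(BJ)/def2-SVP, ωB97X-D/6-311+G(d,p)//B3LYP-D3(BJ)/def2-SVP raises the barrier, counted from the reactant at its lowest located minimum, by 4.4 kcal/mol; both barriers are in electronic energy in the gas phase. Then, set against B3LYP-D3(BJ)/def2-SVP, M06-2X/def2-TZVP//B3LYP-D3(BJ)/def2-SVP raises the barrier, counted from the reactant at its lowest located minimum, by 6.8 kcal/mol; both barriers are in electronic energy in the gas phase.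

What happens once you surround the molecule with a continuum? Going from the gas phase to a conductor-like polarizable continuum model of acetonitrile at B3LYP-D3(BJ)/def2-SVP, in electronic energy, moves the barrier, counted from the reactant at its lowest located minimum, by 0.1 kcal/mol: the two values count as about the same, and going from the gas phase to the SMD (solvation model based on density) continuum model of acetonitrile at B3LYP-D3(BJ)/def2-SVP, in electronic energy, moves the barrier, counted from the reactant at its lowest located minimum, by 0.2 kcal/mol: the two values count as about the same. Now the second solvent: going from the gas phase to a conductor-like polarizable continuum model of toluene at B3LYP-D3(BJ)/def2-SVP, in electronic energy, moves the barrier, counted from the reactant at its lowest located minimum, by 0.1 kcal/mol: the two values count as about the same, and going from the gas phase to the SMD (solvation model based on density) continuum model of toluene at B3LYP-D3(BJ)/def2-SVP, in electronic energy, moves the barrier, counted from the reactant at its lowest located minimum, by 0.5 kcal/mol: the two values count as about the same.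

Where does the step lead? The path shows a -29.5 kcal/mol reaction energy at ωB97M-V/def2-TZVP//B3LYP-D3(BJ)/def2-SVP in the gas phase, in electronic energy, between the minima at the two ends of the path. You also find a -33.1 kcal/mol reaction energy at B3LYP-D3(BJ)/def2-SVP in the gas phase, in electronic energy, between the minima at the two ends of the path. Your final figure is a -22.3 kcal/mol reaction energy at ωB97M-V/def2-TZVP//B3LYP-D3(BJ)/def2-SVP in the gas phase, in electronic energy, between the separate, relaxed molecules of the two sides. The blind forecast of -32.0 kcal/mol for the reaction energy in electronic energy between the separate, relaxed molecules of the two sides at ωB97M-V/def2-TZVP//B3LYP-D3(BJ)/def2-SVP in the gas phase was 9.7 kcal/mol too low.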